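`CC1(C(F)F)C[C:6](=[O+:8][O-:5])C1`

What has to be made and what has to be broken at C6-O5 and C6-O8 in `CC1(C(F)F)C[C:6](=[O+:8][O-:5])C1>>CC1(C(F)F)C[C:6]2(C1)[O:8][O:5]2`?

As drawn, from left to right, this step is a closure of a carbonyl oxide to a dioxirane.

What is the molecule on the left? It is a cyclobutane. One ring carbon bears a methyl group and a difluoromethyl group, and the ring carbon across from it belongs to the carbonyl oxide. That carbon is C6, and it carries no hydrogen. The carbonyl oxide runs from C6 through O8 to the end oxygen O5, with the formal positive charge on O8 and the formal negative charge on O5.

What is the molecule on the right? It is a spiro compound, in which a three-membered ring of one carbon and two oxygens shares a single carbon with a four-membered ring. That shared carbon is C6. The drawing of this molecule carries no formal charges.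

Which bond is new? C6-O5 forms, and it closes the three-membered ring. O5 holds one bond on the left and two on the right.

Which bond is gone? The second bond of the C6-O8 double bond is the one lost, as C6-O8 drops to a single bond. C6 has three neighbours on the left and four on the right.

For both reaction energies the reactant side's energy is taken off the product side's: a difference between the reactant and the product, each at its lowest located minimum; energies, geometries and harmonic frequencies alike come from B3LYP-D3(BJ)/def2-SVP, gas phase; in this class one molecule becomes another; for the free energies every species is an ideal gas at 1 atm and 298.15 K; the entropy term is minus the temperature times the change of entropy, product side less reactant side, a plus sign for entropy lost. The electronic reaction energy of this step, -22.3 kcal/mol, becomes -20.8 kcal/mol in free energy: the correction amounts to +1.5 kcal/mol. +1.0 kcal/mol is the entropy term by itself: with the count of molecules unchanged, translation carries over and rotation nearly so; the rest of the correction, +0.5 kcal/mol, is zero-point energy and thermal enthalpy. Across all classes, over 17,607 computed steps in which one molecule becomes another (none larger than 26 non-hydrogen atoms), the median of the corrections is +0.1 kcal/mol and four in five fall between -1.6 kcal/mol and +3.1 kcal/mol; for any such step of a class not counted here the rule by the count of molecules lets the electronic reaction energy stand as the estimate; margin 3.0 kcal/mol. +1.1 kcal/mol is the median correction of 32 counted steps of this one class; four in five of them lie from +0.3 kcal/mol to +1.6 kcal/mol; this step lies inside that range. Knowing the class sharpens the estimate: add 1.1 kcal/mol to the electronic reaction energy of a further step to reach the one in free energy, margin 0.8 kcal/mol, and at least four in five of the counted corrections lie that near the median; the two margins come from how far the corrections scatter; the error of the level itself is in neither; the class's margin, 0.8 kcal/mol, is more than half of its median correction's 1.1 kcal/mol: the class's rule tells the sign of the correction rather than its size. Worked on this step, the rule by the count of molecules keeps -22.3 kcal/mol; the calculation has -20.8 kcal/mol; the two lie 1.5 kcal/mol apart, inside the count's margin of 3.0 kcal/mol. With the class's median instead, -22.3 kcal/mol plus 1.1 kcal/mol makes -21.2 kcal/mol, 0.4 kcal/mol away from the computed -20.8 kcal/mol, inside the class's margin of 0.8 kcal/mol; here the class's rule comes nearer.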